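Question: in the step `CO/[CH:2]=[CH:8]/[CH:4]=[CH2:7].C[C:9](C1CC1)=[S:1]>>CO[C@H:2]1[CH:8]=[CH:4][CH2:7][S:1][C@:9]1(C)C1CC1`, which bonds change between the labelled atoms, and what does the calculation give for its barrier and for a next step of the same class?

The diene `[CH2:7]=[CH:4]/[CH:8]=[CH:2]/OC` has a methoxy group on its end carbon C2 and an unsubstituted methylene end at C7, and its partner `C[C:9](=[S:1])C1CC1` has a methyl group and a cyclopropyl group on C9, the carbon of the carbon-sulfur double bond to S1. As drawn, from left to right, this step is a hetero-Diels-Alder reaction of a diene with a thiocarbonyl compound. The diene chain runs C2, C8, C4, C7, with double bonds at C2-C8 and C4-C7 and a single bond at C8-C4. The new bond C2-C9 joins the methoxy-bearing end of the diene to the thiocarbonyl carbon, and the new bond C7-S1 joins the methylene end to sulfur. C9-S1 drops to a single bond. C2-C8 and C4-C7 each drop to a single bond, and C8-C4 rises to a double bond. The product `CO[C@H:2]1[CH:8]=[CH:4][CH2:7][S:1][C@:9]1(C)C1CC1` is a six-membered sulfur ring, in which C2 bears the methoxy group and C9 bears the methyl and cyclopropyl groups, both carbons drawn as stereocentres. At the saddle point the reacting atoms form a ring of six atoms, and the transition state is exo, with cyclopropyl as the reference group.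

Gas phase, electronic energies, barriers from the separated molecules; the geometries come from B3LYP-D3(BJ)/def2-SVP. At B3LYP/def2-SVP this step's barrier is 21.5 kcal/mol, at B3LYP-D3(BJ)/def2-SVP 9.7 kcal/mol: a move by -11.8 kcal/mol. Of its class 148 steps are computed alike: for them that move has a median of -12.4 kcal/mol, and eight of ten lie between -14.7 kcal/mol and -9.6 kcal/mol: this step lies inside that span. For a next step computed alike, put the B3LYP-D3(BJ)/def2-SVP barrier at the B3LYP/def2-SVP barrier plus the class's median, allowance 2.8 kcal/mol: among the steps counted the allowance covered eight of ten or more. With nothing added this step's barriers at B3LYP/def2-SVP and at B3LYP-D3(BJ)/def2-SVP lie 11.8 kcal/mol apart; the sum with the median is 9.1 kcal/mol, 0.6 kcal/mol the distance left: within the allowance. None of the 148 steps counted is this step.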